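Which groups sit at the reacting atoms can be read off the drawing: `C[c:5]1[cH:1][cH:9]c(=O)o[cH:6]1.c1ccc([C:4]#[CH:2])nc1>>C[C:5]1=[CH:1][C@H:9]2C(=O)O[C@@H:6]1[CH:2]=[C:4]2c1ccccn1`.

As drawn, from left to right, this step is a Diels-Alder reaction of a 2-pyrone with an alkyne.

What are the two molecules on the left? `Cc1ccc(=O)oc1` is a six-membered unsaturated lactone with a methyl group on its ring. `C#Cc1ccccn1` is a pyridine ring that carries a terminal alkyne at the carbon next to its nitrogen.

What sits at the reacting atoms? On the pyrone, the carbonyl group is attached to C9, the ring oxygen to C6, and the methyl group to C5, beside C6. On the alkyne, C4 bears the pyridine ring and C2 bears a hydrogen.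

Which bonds are new? C9-C4 forms, joining the carbon beside the carbonyl group to the alkyne carbon that bears the pyridine ring. C6-C2 forms, joining the carbon beside the ring oxygen to the terminal alkyne carbon. As drawn, no link between two atoms is lost.

What happens to the bonds between the reacting atoms? Drawn with alternating bonds, the pyrone has its double bonds at C5-C6 and C9-C1. C5-C6 drops to a single bond, C9-C1 drops to a single bond, and C1-C5 rises to a double bond. C4-C2 is a triple bond on the left and a double bond on the right.

What is the molecule on the right? `C[C:5]1=[CH:1][C@H:9]2C(=O)O[C@@H:6]1[CH:2]=[C:4]2c1ccccn1` is a bridged bicyclic lactone. C9 and C6 are its bridgeheads, each drawn as a stereocentre. Three two-atom bridges link them: the carbonyl carbon with the ring oxygen, C1 with C5, and C4 with C2.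

A single level serves throughout, B3LYP-D3(BJ)/def2-SVP in the gas phase, for geometries and harmonic frequencies too; throughout this class two molecules become one; each reaction energy is the difference between the separate, relaxed molecules of the two sides: what the product side has, less what the reactant side has. In electronic energy the reaction energy is -42.7 kcal/mol, with zero-point energy -38.4 kcal/mol: this step's correction comes to +4.3 kcal/mol. Every vibration keeps some energy even at absolute zero, its zero-point energy; one molecule made from two has more vibrations than the two had together. Across all classes, over 22,029 computed steps in which two molecules become one (none larger than 28 non-hydrogen atoms), the correction has a median of +4.5 kcal/mol, and four in five lie between +3.4 kcal/mol and +5.6 kcal/mol; for a step whose class is not counted, that gives: electronic reaction energy plus 4.5 kcal/mol, margin 1.1 kcal/mol. That count is mostly of cycloadditions, though, and a whole class of any kind can lie outside its margin. Narrowed to this class (389 counted steps) the median correction is +4.1 kcal/mol and four in five fall between +3.7 kcal/mol and +4.6 kcal/mol; the step told here stands inside that range. The finer rule puts the reaction energy with zero-point energy of a further step of the class at its electronic reaction energy plus 4.1 kcal/mol, margin 0.5 kcal/mol, as far as that range reaches from the median; what the margin covers is the correction's spread, not the error of a reaction energy. This step by the coarser rule: -38.2 kcal/mol, against -38.4 kcal/mol from the calculation, a gap of 0.2 kcal/mol, inside that rule's margin of 1.1 kcal/mol. The class's rule, worked likewise: -42.7 kcal/mol plus 4.1 kcal/mol gives -38.6 kcal/mol, 0.2 kcal/mol from the computed -38.4 kcal/mol, inside the class's margin of 0.5 kcal/mol; here the two rules come equally near.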